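On seeing the two structures, the forecaster thought of a double migration in which two neighbouring carbons exchange their substituents in one event. The reactant `C[NH:9][CH2:7][C@@H:4](C)[O:8]N` carries the methylamino nitrogen N9 on the methylene carbon C7 and the aminooxy oxygen O8 on the methyl-bearing carbon C4. The product `C[NH:9][C@@H:4](C)[CH2:7][O:8]N` has the two heteroatoms exchanged. To get from one to the other, C4-N9 forms and C7-O8 forms, while C4-O8 breaks and C7-N9 breaks. The four reacting atoms C4, C7, O8 and N9 make up a ring of four atoms at the saddle point.

The forecaster reasoned that an exchange through four partial bonds should be costly. It reasoned that neither migrating group could use a lone pair to build a bridged cation (a mistake, since an amine nitrogen such as N9 can do so to give an aziridinium ion), and that the two partial bonds at each carbon would be weak at once. In the forecaster's view, two electronegative migrating atoms would not help a neutral exchange. The methyl group on C4 was expected to steady some positive charge at that carbon, and the nitrogen on O8 was expected to make the aminooxy group leave somewhat more readily. The forecaster judged these aids too small to change the outcome, and it expected a barrier beyond those of ordinary pericyclic reactions. The forecaster argued that the move of nitrogen to a secondary carbon and of oxygen to a primary one should cancel in energy. From that the forecaster inferred a central transition state, in which forming and breaking bonds would be about equally developed. For the lengths, the forecaster expected both forming bonds to be stretched at the saddle point, and it expected the one to oxygen to be the shorter because it thought of oxygen as the smaller atom.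

The geometry comes first. The starting minimum has C4-O8 at 1.43 Å at the reactant end of the path and C7-N9 at 1.45 Å. The optimised saddle point, characterised by a single imaginary frequency of 720i cm-1, shows C4-N9 at 1.69 Å at the transition state, a bond that ends as C4-N9 at 1.46 Å at the product end of the path. On this distance, the blind forecast of 2.08 Å for C4-N9 at the transition state came out 0.39 Å too long. The other forming bond appears in the same structure as C7-O8 at 2.22 Å, and it ends as C7-O8 at 1.42 Å at the product end of the path. The blind forecast of 2.02 Å for C7-O8 at the transition state came out 0.20 Å too short. The breaking bonds complete the four-membered array at the saddle point with C4-O8 at 2.38 Å and C7-N9 at 1.66 Å.

How far each bond has come is a matter of bond order, and a convention is needed: the bond orders are of Wiberg's kind, in the IAO basis and the charges are IAO charges, at B3LYP-D3(BJ)/def2-SVP. By that count C4-O8 stands at 89% of its change in bond order at the transition state, and C4-N9 stands at 65% of its change in bond order. For the remaining pair, C7-N9 stands at 33% of its change in bond order, and C7-O8 stands at 16% of its change in bond order. The spread among the four is expressed by a synchronicity of 0.66 at the transition state. The oxygen's charge can be followed as well: the calculation assigns a charge of -0.34 e on O8 at the reactant end of the path and a charge of -0.68 e on O8 at the transition state. For the array as a whole, on average the four forming and breaking bonds stand at 51% of their change in bond order. As to where the saddle point lies on the path, the blind forecast that the transition state would be central holds: the transition state is central.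

The energies remain, and they too need a convention: unless something else is named, an energy here is an electronic energy at M06-2X/def2-TZVP on geometries from B3LYP-D3(BJ)/def2-SVP in the gas phase, and a barrier is counted from the minimum at the reactant end of the path. The two minima are separated by a reaction energy in electronic energy between the minima at the two ends of the path at M06-2X/def2-TZVP//B3LYP-D3(BJ)/def2-SVP in the gas phase that comes to 2.0 kcal/mol. The climb to the four-membered saddle point comes out as an 85.1 kcal/mol barrier in electronic energy above the minimum at the reactant end of the path at M06-2X/def2-TZVP//B3LYP-D3(BJ)/def2-SVP in the gas phase. The blind forecast of 62.0 kcal/mol for the barrier in electronic energy above the minimum at the reactant end of the path at M06-2X/def2-TZVP//B3LYP-D3(BJ)/def2-SVP in the gas phase came out 23.1 kcal/mol too low.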